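In `FC(F)(F)[C:8]([C@H:5](c1ccccc1)[CH2:6][CH:9]=[CH2:7])=[CH2:1]>>FC(F)(F)/[C:8](=[CH:5]/c1ccccc1)[CH2:1][CH2:7][CH:9]=[CH2:6]`, the bond C7-C1 has to be made and the bond C6-C5 has to be broken. As drawn, from left to right, this step is a Cope rearrangement. The reactant holds an open chain of six carbon atoms, running C1, C8, C5, C6, C9, C7, with a double bond at each end: C8-C1 at one end and C7-C9 at the other. The two outer atoms of the chain, C1 and C7, are both methylene ends, and they are the pair joined by the forming bond. The bond that breaks lies in the middle of the chain, between C5 and C6. One bond forms and one breaks, and the two double bonds of the reactant move with them. C8-C1 drops to a single bond, and C7-C9 drops to a single bond. C9-C6 rises to a double bond, and C5-C8 rises to a double bond. The product is an isomer of the reactant and again has two carbon-carbon double bonds. No hydrogen atom moves: C1, C6 and C7 are methylene carbons on both sides of the arrow, C5 and C9 each carry one hydrogen on both sides, and C8 carries none.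

Two groups sit on the reacting atoms. The phenyl group sits on C5, one end of the breaking bond. The trifluoromethyl group sits on C8, the neighbour of C5 and the inner carbon of the double bond at the C1 end. In the reactant C5 is a stereocentre, bearing the phenyl group, one hydrogen, C6 and C8. C6, C7, C9 and C1 bear hydrogen alone beside their chain neighbours. In the product C5 and C8 are the two carbons of a double bond, with the phenyl group on C5 and the trifluoromethyl group on C8, and the stereocentre of the reactant is gone. From C8 the product chain runs through C1 and C7 to C9, and it ends in a double bond to the methylene end C6. The phenyl ring is the only ring drawn in either molecule. At the saddle point the six chain carbons, the reacting atoms, form a ring of six atoms with the shape of a boat.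

Counted from the minimum at the reactant end of the path, the energies are electronic, at B3LYP-D3(BJ)/def2-SVP in the gas phase; how far a bond has come is measured by the share made of its change in Wiberg bond order from end to end of the path. 36.1 kcal/mol is the barrier, -3.7 kcal/mol the reaction energy. At the saddle point C7-C1 measures 2.26 Å (bond order 0.36) and C6-C5 measures 2.27 Å (bond order 0.37). There the two forming and breaking bonds have come 49% of their way on the mean; in its class, 509 steps computed alike, the median is 49% and eight of ten lie between 47% and 53%: this step lies inside that span. Up to a reaction energy of -2.0 kcal/mol, their median, these steps make up the half with the lower reaction energies, with saddle points at a median of 48%; the other half at 50%: in this class the bonds have come less far at the saddle points of the steps with the lower reaction energies; this step is of the half with the lower reaction energies. Over 87 classes computed alike the classes' saddle points lie at a median of 27% in the most downhill third of the classes, by their median reaction energies (-107.9 kcal/mol to -31.5 kcal/mol), of 39% in the middle third and of 51% in the third at the uphill end (-9.5 kcal/mol to +39.7 kcal/mol); this step's class, at -2.0 kcal/mol, stands in the last third; for related steps textbooks know this direction, the more downhill the earlier the saddle point, as the Hammond postulate. A next step of this step's class has 4 points to allow for around the class's median: eight of ten or more of its steps keep within that; less far the lower that next step's reaction energy. This step's barrier is better taken from ωB97M-V/def2-TZVP, which on the same geometries gives 44.8 kcal/mol.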